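Two drawings to keep side by side. The chloro member: `O=[C:9]=[CH:5]Cl.FC(F)(F)c1cccc([CH:2]=[O:1])c1>>O=[C:9]1[C@H:5](Cl)[C@@H:2](c2cccc(C(F)(F)F)c2)[O:1]1`. The fluoro member: `O=[C:9]=[CH:5]F.FC(F)(F)c1cccc([CH:2]=[O:1])c1>>O=[C:9]1[C@@H:5](F)[C@H:2](c2cccc(C(F)(F)F)c2)[O:1]1`. The two reactions drawn here belong to one class: read from left to right, each is a [2+2] cycloaddition of a ketene with a carbonyl compound to a beta-lactone.

The single change: the halogen on C5 of the ketene is chlorine in the chloro member and fluorine in the fluoro member. C5 is a reacting atom, and the halogen is bonded straight to it. In each ketene, C5 carries one hydrogen and the halogen and is double-bonded to C9, and C9 is double-bonded to its own oxygen. The partner is the same in both reactions: a benzaldehyde whose aldehyde carbon C2 carries one hydrogen, is double-bonded to O1 and is bonded to the benzene ring. That ring also carries a trifluoromethyl group, meta to the aldehyde carbon and away from the reacting atoms.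

Two bonds form in both reactions: C5-C2 and C9-O1. C5-C9 drops to a single bond, and C2-O1 drops to a single bond. No bond breaks outright. Each product has a four-membered ring of three carbons and one oxygen. Going round it: C9, C5, C2, O1, and back to C9. C9 keeps its oxygen as a carbonyl outside the ring, C5 keeps the halogen and its hydrogen, and C2 keeps the aryl ring and its hydrogen. Both products are drawn with defined stereocentres at C5 and C2.

Either member's barrier starts from the separated molecules; a gap is called only where it is larger than 1.0 kcal/mol; the geometries come from B3LYP-D3(BJ)/def2-SVP for both levels; every barrier below is an electronic energy in the gas phase.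

At B3LYP-D3(BJ)/def2-SVP the calculation gives 9.8 kcal/mol for the chloro member and 5.7 kcal/mol for the fluoro member; the fluoro member's is the lower by 4.1 kcal/mol.

At ωB97M-V/def2-TZVP the barrier is 16.4 kcal/mol for the chloro member and 11.1 kcal/mol for the fluoro member, a gap of 5.3 kcal/mol with the fluoro member as the lower.

Between B3LYP-D3(BJ)/def2-SVP and ωB97M-V/def2-TZVP the two barriers move by +6.6 kcal/mol (the chloro member) and +5.4 kcal/mol (the fluoro member); the gap, the fluoro member's barrier less the chloro member's, goes from -4.1 kcal/mol to -5.3 kcal/mol: a move of 1.2 kcal/mol.

Across 461 counted pairs of 357 reactions in this class, the sizes of the moves have these medians: 4.7 kcal/mol for a barrier, 0.7 kcal/mol for a gap; for eight of ten gaps the move is 1.5 kcal/mol or less; 338 of the pairs have a gap that is called at B3LYP-D3(BJ)/def2-SVP: at ωB97M-V/def2-TZVP the order is kept in 306 of these, turned round in 4 and too close to call in 28; this pair is among those counted.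

With a further pair of the class in view, take the gap at B3LYP-D3(BJ)/def2-SVP as the estimate of the gap at ωB97M-V/def2-TZVP, usually to within 1.5 kcal/mol; a barrier by itself moves by 4.7 kcal/mol in the median, at least twice as far as a gap (0.7 kcal/mol); these numbers are on the change of level alone, not on how true either level is.

The gap of this pair moves by 1.2 kcal/mol, which lies within the 1.5 kcal/mol that covers eight cases of ten; and the order stands: the lower barrier is the fluoro member's at B3LYP-D3(BJ)/def2-SVP and at ωB97M-V/def2-TZVP.

How often such an estimate holds was counted on some computed cases of the class; for further cases it may hold less often.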